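The forecaster could see the drawn structures and which bonds change, and it could see no number from the calculation. It had no energy, no distance and no charge to go on.

The step as drawn is `C[C@H](Cc1ccccc1)[c:1]1[n:3][s:4][c:9](=O)[o:7]1>>C[C@H](Cc1ccccc1)[C:1]#[N+:3][S-:4].O=[C:9]=[O:7]`. As drawn, from left to right, this step is a loss of carbon dioxide from a 1,3,4-oxathiazol-2-one to a nitrile sulfide.

The ring of the reactant has five atoms. Going round it, they are C1, N3, S4, C9 and O7. C1 carries the side chain, a carbon with a methyl group and a benzyl group on it, and C9 carries the carbonyl oxygen. On the product side C1 and N3 are joined by a triple bond, N3 bears a formal plus charge, and S4 bears a formal minus charge at the end of the chain. C9 and O7 leave as part of carbon dioxide. C1-O7 breaks and S4-C9 breaks.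

From this drawing the forecaster reasoned that carbon dioxide would be an exceptionally good fragment to lose. It expected the alkyl group on C1 to ease the positive charge developing on the departing nitrile carbon and nitrogen. That help should be mild, and the benzyl arm was thought to be too remote to conjugate. The forecaster expected a barrier typical of a thermal ring splitting, a little below that of the bare parent ring.

The forecaster then turned to the two breaking bonds. It reasoned that S4-C9 would start out long and weak. It expected that bond to be stretched a great deal at the transition state, with C9 on its way to becoming the linear centre of carbon dioxide. The forecaster judged C1-O7 to be shorter and stronger, and it expected that bond to stretch less.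

The forecaster pictured both bonds as partly broken at the saddle point. The fragments should still be bent toward each other, and the nitrile and the cumulene should not yet be linear. The forecaster concluded that the transition state would be central.

Start with the ring before anything happens. The optimised reactant has a C1-O7 distance of 1.36 Å at the reactant end of the path and an S4-C9 distance of 1.79 Å.

The computed transition state has a C1-O7 distance of 2.02 Å at the transition state. The forecast of 1.95 Å for C1-O7 was 0.07 Å too short, which counts as a hit. The other breaking bond comes in at an S4-C9 distance of 2.21 Å. The forecast of 2.35 Å for S4-C9 was 0.14 Å too long, which counts as a hit. Even so, the guess that C1-O7 would stretch less than S4-C9 does not hold: measured from the reactant, C1-O7 has stretched more.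

Energy comes next, and one convention covers it: barriers are counted from the minimum at the reactant end of the path; unless something else is named they are given in electronic energy, in the gas phase, at ωB97M-V/def2-TZVP//B3LYP-D3(BJ)/def2-SVP. Across the whole step the calculation gives a reaction energy of 15.3 kcal/mol in electronic energy between the minima at the two ends of the path at ωB97M-V/def2-TZVP//B3LYP-D3(BJ)/def2-SVP in the gas phase. The climb comes out as a barrier of 39.4 kcal/mol in electronic energy above the minimum at the reactant end of the path at ωB97M-V/def2-TZVP//B3LYP-D3(BJ)/def2-SVP in the gas phase. The blind forecast of 33.0 kcal/mol for the barrier in electronic energy above the minimum at the reactant end of the path at ωB97M-V/def2-TZVP//B3LYP-D3(BJ)/def2-SVP in the gas phase was 6.4 kcal/mol too low.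

How far have the bonds come at the top of that climb? The charges are IAO charges and the bond orders are of Wiberg's kind, in the IAO basis, at B3LYP-D3(BJ)/def2-SVP. The bond order of C1-O7 at the transition state, 0.28, is smaller than that of S4-C9, 0.52. On the other two ring bonds in play the calculation has a bond order of 2.28 for C1-N3 at the transition state and a bond order of 1.55 for C9-O7.

Charge shifts along the way as well. The ring oxygen goes from O7 with a charge of -0.29 e at the reactant end of the path to O7 with a charge of -0.43 e at the transition state. The sulfur goes from S4 with a charge of 0.33 e at the reactant end of the path to S4 with a charge of 0.07 e at the transition state. The carbon that leaves in carbon dioxide goes from C9 with a charge of 0.37 e at the reactant end of the path to C9 with a charge of 0.52 e at the transition state.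

Now the ground covered along the path. C1-O7 has covered 74% of the way to its product bond order, and S4-C9 has covered 51% of the way to its product bond order. Along the path C1-O7 changes before S4-C9, and along the path the bonds change in one stage. On average the two breaking bonds stand at 62% of their change in bond order at the transition state. The blind forecast that the transition state would be central does not hold: the saddle point is late.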